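`Cl[C:5]#[N+:3][N-:4]c1ccccc1.C1C[C:2](=[O:8])C1`

Groups at the reacting atoms, as drawn: C5 carries a chlorine atom, N4 carries a phenyl ring, and the carbonyl carbon C2 is flanked by two methylene groups of its ring. The reaction as drawn is `Cl[C:5]#[N+:3][N-:4]c1ccccc1.C1C[C:2](=[O:8])C1>>Cl[C:5]1=[N:3][N:4](c2ccccc2)[C:2]2(CCC2)[O:8]1`. As drawn, from left to right, this step is a 1,3-dipolar cycloaddition of a nitrile imine to a carbonyl group.

Now the molecules one at a time. In the nitrile imine `Cl[C:5]#[N+:3][N-:4]c1ccccc1`, the reacting part is a chain of three atoms, C5, N3 and N4. C5 is triply bonded to N3, N3 holds the formal plus charge and N4 holds the formal minus charge. Neither C5 nor N4 bears a hydrogen. The partner `[O:8]=[C:2]1CCC1` is cyclobutanone: C2 is doubly bonded to O8, and the other three ring atoms are all methylene carbons.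

Two bonds form, both between the partners: C5-O8 and N4-C2. The carbonyl oxygen ends up on the chlorine-bearing carbon, and the carbonyl carbon ends up on the phenyl-bearing nitrogen. C5-N3 drops to a double bond. O8-C2 drops to a single bond. N3-N4 is drawn single on both sides. The chlorine atom, the phenyl ring and the methylene groups keep their places as drawn.

New in `Cl[C:5]1=[N:3][N:4](c2ccccc2)[C:2]2(CCC2)[O:8]1` is a five-membered ring of C5, N3, N4, C2 and O8, and the formal charges are gone. C5 now bears chlorine, O8 and the double bond to N3. N4 bears phenyl, N3 and C2. C2 bears O8 and N4 and is the one atom shared by the new ring and the four-membered ring, a spiro centre.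

Gas phase, electronic energies, barriers from the separated molecules; the geometries come from B3LYP-D3(BJ)/def2-SVP. +3.1 kcal/mol: by so much this step's barrier moves from B3LYP-D3(BJ)/def2-SVP, 3.5 kcal/mol, to ωB97M-V/def2-TZVP, 6.6 kcal/mol. Among the 35 steps of its class computed alike the median move is +2.4 kcal/mol; between +1.5 kcal/mol and +4.5 kcal/mol lie eight of ten: this step lies inside that span. A next step of this class computed alike: its barrier at B3LYP-D3(BJ)/def2-SVP plus the class's median, give or take 2.1 kcal/mol, is what to expect at ωB97M-V/def2-TZVP: it held in eight of ten or more of these steps. This step's own sum, 5.9 kcal/mol, misses its barrier at ωB97M-V/def2-TZVP by 0.7 kcal/mol: within the allowance; taken as it is, the barrier at B3LYP-D3(BJ)/def2-SVP misses that at ωB97M-V/def2-TZVP by 3.1 kcal/mol; this step is itself among the 35 steps counted.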